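Which bonds have to be made and broken on the way through `[Cl:9][C:1][Cl:3].CC(C)C[C:4]#[C:8]C(F)(F)F>>CC(C)C[C:4]1=[C:8](C(F)(F)F)[C@:1]1([Cl:9])[Cl:3]`?

Two bonds have to be made, C1-C4 and C1-C8, and both start from the same carbon atom. As drawn, from left to right, this step is an addition of a singlet carbene to an alkyne (a cyclopropene forms).

Let us take the molecules one at a time. Two stand on the left. One is dichlorocarbene, `[Cl:9][C:1][Cl:3]`; its carbon, C1, is drawn with two bonds on this side and with four on the right. The other is an alkyne, `CC(C)C[C:4]#[C:8]C(F)(F)F`, whose triple bond joins C4 to C8. C4 bears an isobutyl group through its methylene end, and C8 bears a trifluoromethyl group; neither of these two atoms bears a hydrogen. One molecule stands on the right, the cyclopropene `CC(C)C[C:4]1=[C:8](C(F)(F)F)[C:1]1([Cl:9])[Cl:3]`. Its three-membered ring is made up of C1, C4 and C8, and C1 is the ring atom outside the double bond. As for breaking, the drawing shows no pair of atoms losing their connection. The bond C4-C8 is drawn triple on the left and double on the right, and its two atoms stay joined. No atom carries a formal charge on either side of the arrow.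

In this class two molecules become one; the level is B3LYP-D3(BJ)/def2-SVP in the gas phase, for geometries and harmonic frequencies too; a reaction energy here is the product side's energy less the reactant side's, taken between the separate, relaxed molecules of the two sides. The correction of this step is +3.4 kcal/mol: its reaction energy is -73.0 kcal/mol in electronic energy and -69.6 kcal/mol with zero-point energy. Every vibration keeps some energy even at absolute zero, its zero-point energy; where two molecules join, part of their translation and rotation turns into new vibrations, which add to the product side's zero-point energy. Leaving the class aside and counting all 22,029 computed steps in which two molecules become one, none larger than 28 non-hydrogen atoms, the median of the corrections is +4.5 kcal/mol and four in five fall between +3.4 kcal/mol and +5.6 kcal/mol; where no class is known, add 4.5 kcal/mol to the electronic reaction energy and keep a margin of 1.1 kcal/mol. That count is mostly of cycloadditions, though, and a whole class of any kind can lie outside its margin. Within the class, over 239 counted steps, the correction has its median at +3.7 kcal/mol; +3.4 kcal/mol to +3.9 kcal/mol holds four of five; this step lies at the lower end of that range. The class's rule gives a further step's reaction energy with zero-point energy as its electronic reaction energy plus 3.7 kcal/mol, give or take 0.3 kcal/mol (how far that range reaches from its median); a margin here is on the correction alone, not on the reaction energy's own accuracy. On this step the coarser rule gives -68.5 kcal/mol against -69.6 kcal/mol computed: 1.1 kcal/mol apart, inside the coarser rule's margin of 1.1 kcal/mol. Worked with the class's median, -73.0 kcal/mol plus 3.7 kcal/mol comes to -69.3 kcal/mol, 0.3 kcal/mol from the computed -69.6 kcal/mol, inside the class's margin of 0.3 kcal/mol; the nearer estimate is the class's.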